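`C[CH:4]([CH:8]=O)[C:2](=O)[C:1](C)(C)C`

Note to self: at the saddle point of this step the reacting atoms form a ring of four, C1, C2, C4 and C8. The reaction as drawn: `C[CH:4]([CH:8]=O)[C:2](=O)[C:1](C)(C)C>>C[C:1](C)(C)[CH:8]=O.C[CH:4]=[C:2]=O`. In this step, as in every member of its class, a carbon-carbon bond forms, two carbon-carbon bonds break and a carbon-carbon single bond becomes a double bond; the members are steps that start from one molecule, all from two public data sets and recomputed here. In the steps of one class the same bonds change and the same ones share an atom; the members have at most 10 non-hydrogen atoms.

The reactant is one open-chain molecule with two carbonyl groups, a ketone and an aldehyde, and a single carbon between them. Start at the ketone end. C1 is the central carbon of a tert-butyl group: it bears three methyl groups, and its fourth bond goes to C2. C2 is the ketone carbon, double-bonded to its oxygen and singly bonded to C1 and C4. C4 is the carbon between the two carbonyl groups; it bears one methyl group and one hydrogen atom, and its other two bonds go to C2 and C8. C8 is the aldehyde carbon, with its oxygen, one hydrogen atom and C4 as neighbours. C1 and C8 share no bond in the reactant.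

Now the changes, all in the same step. C1-C2 breaks, which parts the tert-butyl group from the ketone carbon. C4-C8 breaks, which parts the aldehyde carbon from C4. Two molecules result. In `C[C:1](C)(C)[CH:8]=O`, pivalaldehyde, the new bond C1-C8 puts the tert-butyl group on the aldehyde carbon. In `C[CH:4]=[C:2]=O`, methylketene, C4-C2 rises to a double bond, and C2 now bears just two partners, C4 and its oxygen, each by a double bond.

B3LYP-D3(BJ)/def2-SVP for energies, geometries and harmonic frequencies alike, an ideal gas at 298.15 K and 1 atm; in this class one molecule passes through the saddle point, and barriers count from the minimum at the reactant end of the path. To the electronic barrier are added the changes in zero-point energy and thermal enthalpy and the entropy term, which is minus the temperature times the change in entropy. This step's barrier: 84.7 kcal/mol in electronic energy, 82.7 kcal/mol in free energy; the correction is -2.0 kcal/mol. Four in five of 406 counted steps of the class show a correction from -3.5 kcal/mol to -1.0 kcal/mol, median -2.1 kcal/mol; this step's correction lies inside that range. With only the electronic barrier of a further step in hand: take off 2.1 kcal/mol, keep 1.4 kcal/mol as margin; at least four of five counted steps lay inside. Here: 84.7 kcal/mol less 2.1 kcal/mol leaves 82.6 kcal/mol, against 82.7 kcal/mol computed: 0.1 kcal/mol apart, inside the margin.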